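Which bonds change in `COc1ccc(-[c:5]2[n:1][n:6][n:7](C)[n:8]2)o1>>COc1ccc([C:5]#[N+:8][N-:7]C)o1.[N:1]#[N:6]`, and what sits at the reacting atoms?

As drawn, from left to right, this step is a loss of dinitrogen from a 2-substituted tetrazole to a nitrile imine.

C5-N1 and N7-N6 are the two bonds that break, and no bond forms between atoms that were apart. The reactant holds a five-membered ring of one carbon and four nitrogens, joined in the sequence C5, N1, N6, N7, N8 and closed by the bond from N8 to C5. N7 carries a methyl group, and N1, N6 and N8 carry no substituent. C5 carries a furan ring through a carbon next to the furan oxygen, and the second carbon next to that oxygen bears a methoxy group. N1 and N6 make up the dinitrogen product, their two atoms joined by a triple bond. The second product is an open chain in which C5 is drawn with a triple bond to N8, N8 has a positive formal charge, and N7, which holds the methyl group, has a negative formal charge.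

A solvent model enters by single points alone, on the geometries optimised in the gas phase; a barrier is counted from the reactant at its lowest located minimum; all barriers rest on electronic energies from B3LYP-D3(BJ)/def2-SVP. In a conductor-like polarizable continuum model of acetonitrile this step's barrier is 47.1 kcal/mol; in the SMD (solvation model based on density) continuum model of acetonitrile it is 48.1 kcal/mol; that makes a shift of +1.0 kcal/mol. Across the 274 steps counted in this class, the barrier shifts by a median of +1.1 kcal/mol, in eight of ten steps by +0.7 kcal/mol to +1.3 kcal/mol; this step is one of the counted; it lies within that span. If a further step of this class is in question, its barrier in the conductor-like model of acetonitrile plus 1.1 kcal/mol stands for the one in the SMD model of acetonitrile; the margin on that is 0.4 kcal/mol, the farthest that the span runs from its median; the margin takes up the spread of the shift: how near a continuum model comes to a real solvent is another matter. Worked through for this step, 47.1 kcal/mol plus 1.1 kcal/mol equals 48.2 kcal/mol; the barrier computed in the SMD model of acetonitrile is 48.1 kcal/mol; the gap, 0.1 kcal/mol, lies inside the margin; with nothing added the gap would be 1.0 kcal/mol.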